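The difluoromethyl member: `CO[C:6](C)=[C:5]=O.FC(F)[CH:8]=[O:9]>>CO[C@@:6]1(C)[C:5](=O)[O:9][C@@H:8]1C(F)F`

The propyl member: `CO[C:6](C)=[C:5]=O.CCC[CH:8]=[O:9]>>CCC[C@H:8]1[C@:6](C)(OC)[C:5](=O)[O:9]1`

The two reactions shown share their class: either one, taken from left to right as drawn, is a [2+2] cycloaddition of a ketene with a carbonyl compound to a beta-lactone.

One group separates the two reactions: the difluoromethyl member has a difluoromethyl group on C8, and the propyl member has a propyl group there. The left-hand side of each reaction holds two molecules. One of them is the same ketene in both members: C6 carries a methoxy group and a methyl group and is double-bonded to C5, which is double-bonded in turn to its oxygen. The other is an aldehyde, whose carbonyl carbon C8 is double-bonded to O9 and carries one hydrogen and the varied group. The right-hand side of each reaction holds one molecule, with a four-membered ring. Going round that ring, the atoms are C6, C5, O9 and C8. In both members the right-hand side has two new bonds, C6-C8 and C5-O9. C6-C5 drops to a single bond, and C8-O9 drops to a single bond. O9, a carbonyl oxygen on the left-hand side, is a ring oxygen on the right-hand side. The varied group sits directly on C8 on each side: on the carbonyl carbon of the aldehyde on the left, and on the ring carbon bonded to O9 and C6 on the right.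

Reactants and products keep the structures optimised at B3LYP-D3(BJ)/def2-SVP, at whichever level their energy is computed; what is compared throughout is the electronic reaction energy in the gas phase; which member has the lower, that is the more negative, reaction energy is said only for differences above 1.0 kcal/mol; for both members the reaction energy is taken between the separate, relaxed molecules of the two sides, right-hand side less left-hand side.

At M06-2X/def2-TZVP the difluoromethyl member shows a reaction energy of -45.9 kcal/mol, the propyl member one of -41.3 kcal/mol; the difluoromethyl member's reaction energy is the lower of the two, by 4.6 kcal/mol.

At ωB97M-V/def2-TZVP the reaction energy of the difluoromethyl member is -47.6 kcal/mol and that of the propyl member -43.3 kcal/mol; the difluoromethyl member's reaction energy is the lower of the two, by 4.3 kcal/mol.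

Run the propyl member's reaction forwards and the difluoromethyl member's backwards, on paper: the energy of that exchange is the propyl member's reaction energy less the difluoromethyl member's.

The step from M06-2X/def2-TZVP to ωB97M-V/def2-TZVP changes the reaction energy of the difluoromethyl member by -1.7 kcal/mol and that of the propyl member by -2.0 kcal/mol: the difference goes from +4.6 kcal/mol to +4.3 kcal/mol, a change of 0.3 kcal/mol.

From 357 reactions of this class 461 pairs were formed and counted: one reaction energy shifts by 1.6 kcal/mol and a pair's difference by 0.3 kcal/mol (median sizes); in eight pairs out of ten the difference changes by 0.5 kcal/mol at most; ranking is possible at M06-2X/def2-TZVP for 388 pairs: at ωB97M-V/def2-TZVP the ranking comes out the same in 384, opposite in none, too close to call in 4; this pair was itself counted for the class.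

For a pair of the class that was not counted, no correction is applied: the difference at M06-2X/def2-TZVP is taken over at ωB97M-V/def2-TZVP, and eight times out of ten that misses by 0.5 kcal/mol or less; of the 388 ranked pairs the ranking survives in 384; a difference changes by 0.3 kcal/mol in the median, a reaction energy on its own shifts by 1.6 kcal/mol: at least twice as much; the 0.5 kcal/mol reflects how the differences scatter, not how accurate either level is.

Held against that rule, this pair's difference changes by 0.3 kcal/mol, within the rule's 0.5 kcal/mol; the ranking is the same both times: the difluoromethyl member lies lower at M06-2X/def2-TZVP and at ωB97M-V/def2-TZVP.

How often such an estimate holds was counted on some computed cases of the class; for further cases it may hold less often.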